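Look at the bonds that have to be made and broken in `COC(=O)c1ccc([CH:9]2[CH:6]=[CH:4][CH:5]=[CH:3]2)cc1>>COC(=O)c1ccc([C:9]2=[CH:6][CH:4]=[CH:5][CH2:3]2)cc1`: H9-C3 forms and H9-C9 breaks. Where do those two carbons sit? Read along the ring and you count five carbons, C9, C6, C4, C5 and C3, with C3 joined directly to C9. So H9 has to pass to the neighbouring ring atom. What else has to change? Compare the double bonds on the two sides of the arrow. C9-C6 rises to a double bond. C4-C5 rises to a double bond. C6-C4 drops to a single bond, and C5-C3 drops to a single bond. The benzene ring with its ester group stays on C9 on both sides.

The step drawn here, read from left to right, is a [1,5]-sigmatropic hydrogen shift.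

Where do the structures of the path come from? The saddle point and the minima on both sides were optimised at B3LYP-D3(BJ)/def2-SVP, and every other level you meet today is a single point on those geometries. That leaves you two open questions. What does each change of level do to the barrier, and by how much? And how high is the barrier at each level?

You need one convention in place for the numbers: what follows is electronic energy at B3LYP-D3(BJ)/def2-SVP in the gas phase, with each barrier counted from the reactant at its lowest located minimum, wherever nothing else is named.

Begin with a change of basis set, keeping the functional: from B3LYP-D3(BJ)/def2-SVP to B3LYP-D3(BJ)/def2-TZVP//B3LYP-D3(BJ)/def2-SVP the barrier, counted from the reactant at its lowest located minimum, rises by 1.2 kcal/mol; both barriers are in electronic energy in the gas phase. Now keep the basis set and change the functional: from B3LYP-D3(BJ)/def2-SVP to PBE0-D3(BJ)/def2-SVP//B3LYP-D3(BJ)/def2-SVP the barrier, counted from the reactant at its lowest located minimum, falls by 2.6 kcal/mol; both barriers are in electronic energy in the gas phase. Your third level differs from the geometry's own in functional and in basis set alike: from B3LYP-D3(BJ)/def2-SVP to ωB97X-D/6-311+G(d,p)//B3LYP-D3(BJ)/def2-SVP the barrier, counted from the reactant at its lowest located minimum, rises by 1.7 kcal/mol; both barriers are in electronic energy in the gas phase.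

Those are the shifts. What are the barriers themselves? Taking the levels in the same order, on the geometries optimised at B3LYP-D3(BJ)/def2-SVP, the saddle point's and those of the minima on both sides, the barrier in electronic energy above the reactant at its lowest located minimum in the gas phase comes to 22.9 kcal/mol at B3LYP-D3(BJ)/def2-SVP, 24.1 kcal/mol at B3LYP-D3(BJ)/def2-TZVP, 20.3 kcal/mol at PBE0-D3(BJ)/def2-SVP and 24.6 kcal/mol at ωB97X-D/6-311+G(d,p).

Now turn to the far end of the path. Where does the product lie against the reactant? Keep the same order of levels, starting from the geometry's own. There you have a reaction energy of -7.8 kcal/mol at B3LYP-D3(BJ)/def2-SVP in the gas phase, in electronic energy, between the reactant and the product, each at its lowest located minimum. With the basis set changed, the calculation has a reaction energy of -7.3 kcal/mol at B3LYP-D3(BJ)/def2-TZVP//B3LYP-D3(BJ)/def2-SVP in the gas phase, in electronic energy, between the reactant and the product, each at its lowest located minimum. With the functional changed, you get a reaction energy of -7.8 kcal/mol at PBE0-D3(BJ)/def2-SVP//B3LYP-D3(BJ)/def2-SVP in the gas phase, in electronic energy, between the reactant and the product, each at its lowest located minimum. Your third level gives a reaction energy of -5.4 kcal/mol at ωB97X-D/6-311+G(d,p)//B3LYP-D3(BJ)/def2-SVP in the gas phase, in electronic energy, between the reactant and the product, each at its lowest located minimum.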